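A: In `C[C:2]([CH3:8])=[CH:3][CH-:7][N+:5]#[C:4]c1cccc(C#N)c1>>C[C:2](=[CH2:8])/[CH:3]=[CH:7]\[N:5]=[CH:4]\c1cccc(C#N)c1`, C4 carries a benzene ring with a cyano group meta to it. C8 is the carbon of a methyl group on C2, and C2 carries a second methyl group.

B: And what lies between C8 and C4?

A: C2 is double-bonded to C3, and C3 is joined to C7, which bears the formal negative charge. C7 is joined to N5, which bears the formal positive charge, and N5 is triple-bonded to C4.

As drawn, from left to right, this step is a [1,6] shift of hydrogen from a methyl group, cis to the dipole on the far carbon of the vinyl group, to the nitrile carbon of a C-vinyl nitrile ylide, giving a 2-azatriene.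

B: Which bonds have to change?

A: H8-C8 breaks and H8-C4 forms. Along the chain, C8-C2 rises to a double bond, C2-C3 drops to a single bond, C3-C7 rises to a double bond, and N5-C4 drops to a double bond.

B: How long are the two bonds to H8 at the saddle point?

A: The path opens with H8-C8 at 1.11 Å at the reactant end of the path and closes with H8-C4 at 1.10 Å at the product end of the path. The saddle point, with a single imaginary frequency of 1079i cm-1, has 1.44 Å for H8-C4 and 1.29 Å for H8-C8 at the transition state.

B: Now the bonds themselves. By bond order is meant the Wiberg bond order in the IAO basis, by charge the IAO charge, at B3LYP-D3(BJ)/def2-SVP. How far has each of the two come?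

A: H8-C4 stands at 41% of its change in bond order at the transition state, and H8-C8 stands at 42% of its change in bond order. H8-C8 and H8-C4 are about equally far along at the transition state.

B: Where does that place the saddle point between reactant and product, and what does the path look like?

A: This is a central transition state, and the path has a single stage.

B: What has happened along the chain by then?

A: The optimised structure has a C8-C2 bond order of 1.23 at the transition state, a C3-C7 bond order of 1.30 and a C2-C3 bond order of 1.53. Next along the chain stands a C7-N5 bond order of 1.44.

B: What charge does H8 carry on its way, and what about the carbon that receives it?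

A: H8 has a charge of 0.14 e on H8 at the reactant end of the path and a charge of 0.13 e on H8 at the transition state. The receiving carbon has a charge of -0.07 e on C4 at the reactant end of the path and a charge of 0.00 e on C4 at the transition state.

B: How high is the barrier, and where does the step end?

A: The setting, unless another is named: electronic energy, ωB97M-V/def2-TZVP//B3LYP-D3(BJ)/def2-SVP, the gas phase, with a barrier measured from the reactant at its lowest located minimum. The calculation gives a barrier of 15.6 kcal/mol at ωB97M-V/def2-TZVP//B3LYP-D3(BJ)/def2-SVP in the gas phase, in electronic energy, above the reactant at its lowest located minimum. The computed path ends with a -27.5 kcal/mol reaction energy at ωB97M-V/def2-TZVP//B3LYP-D3(BJ)/def2-SVP in the gas phase, in electronic energy, between the reactant and the product, each at its lowest located minimum.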